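The case concerns two molecules, the substrate and the pyranone proline enamine, drawn here as `C1CCCC(CCC([C@H](O)Cc2c(O)c([CH:2]=[O:9])c(C)cc2O)=C)C1.O=C([C@@H]1CCC[N:3]1[C:8]1=[CH:10]COCC1)[OH:4]>>C1CCC(CCC([C@H](O)Cc2c(c([C@H:2]([C@@H:10]3/[C:8](CCOC3)=[N+:3]3\[C@H](C([O-:4])=O)CCC3)[OH:9])c(C)cc2O)O)=C)CC1`. In the substrate, the aldehyde carbon C2 is double-bonded to O9 and stands on an aromatic ring, and the two ring carbons flanking its point of attachment bear a methyl group and a hydroxyl group. In the enamine, C8 bears N3 and is double-bonded to C10. The enamine holds a ring of five atoms with one nitrogen and a ring of six atoms with one oxygen. The carboxylic acid group, with H4 on O4, stands on the ring carbon next to N3.

Between the two sides, C2-C10 forms, O9-H4 forms and H4-O4 breaks. C8-C10 turns into a single bond, N3-C8 rises to a double bond and C2-O9 drops to a single bond. In the product, N3 carries a formal positive charge and O4 a formal negative charge. What happens here is an addition of a proline enamine to an aldehyde.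

How high does the saddle point stand, and how does that number depend on the kind of energy and on the zero of the count? Barriers start from the isolated molecules, in gas-phase electronic energy, unless noted. The neural network potential OrbMol v2 gave both energies and geometries. The calculation returns a barrier of 9.0 kcal/mol in electronic energy above the separated molecules. The barrier comes from one initial conformer.

Free energy is the next kind to place. The treatment of low modes after Grimme gives each vibration an entropy between that of a harmonic oscillator and that of a free rotor, closer to the rotor the softer the vibration, while zero-point energy and enthalpy stay harmonic. With that treatment the saddle point stands at a barrier of 25.0 kcal/mol in free energy (298 K, 1 atm, low modes after Grimme) above the separated molecules. In free energy, the barrier from the separated molecules stands 16.0 kcal/mol above its value in electronic energy.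

From where is the barrier counted? Two partners offer two possible zeros. Back in electronic energy, the calculation places the saddle point at a barrier of 16.1 kcal/mol in electronic energy above the two partners' complex. From the complex of the two partners the electronic barrier is 7.1 kcal/mol higher than from the isolated molecules. In free energy the figure is a barrier of 17.0 kcal/mol in free energy above the partners' complex.

There remains the product. This step has a reaction energy that comes to 2.8 kcal/mol in electronic energy from one end of the path to the other (the zero here is the complex, not the isolated molecules). The potential aims to copy ωB97M-V/def2-TZVPD. A fit to DFT on steps of this kind lowered the energy of the saddle point by three tenths of a kcal/mol.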